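`FC(F)(F)C[C@@:2]1([Cl:9])[N:4]=[N:3]1`

The bonds at issue are C2-N4 and C2-N3, in the reaction `FC(F)(F)C[C@@:2]1([Cl:9])[N:4]=[N:3]1>>FC(F)(F)C[C:2][Cl:9].[N:4]#[N:3]`: both break, and C2 keeps its bond to Cl9 and its bond to the methylene carbon that carries the trifluoromethyl group. C2, N3 and N4 make up a three-membered ring on the left, and N4-N3, drawn double in that ring, is drawn triple in the departing molecule. The step drawn here, read from left to right, is a loss of dinitrogen from a diazirine to a carbene.

What has to be known before a barrier for this step means anything? First, the level it belongs to. The saddle point and the minima on both sides were optimised at B3LYP-D3(BJ)/def2-SVP in gas phase, and every other level here is a single point on those geometries. That leaves three open questions. How high is the saddle point at the geometry's own level? What does each other level give on the same geometries? How large is each shift between them?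

Unless something else is named, an energy here is an electronic energy at B3LYP-D3(BJ)/def2-SVP in the gas phase, and a barrier is counted from the reactant at its lowest located minimum.

Start with the geometry's own level: the climb from the ring to the saddle point comes out as a barrier of 34.8 kcal/mol in electronic energy above the reactant at its lowest located minimum at B3LYP-D3(BJ)/def2-SVP in the gas phase. What happens to that number if only the basis set changes? On those geometries the result is a barrier of 33.3 kcal/mol in electronic energy above the reactant at its lowest located minimum at B3LYP-D3(BJ)/6-31G(d)//B3LYP-D3(BJ)/def2-SVP in the gas phase. And with that same basis set under another functional? The calculation arrives at a barrier of 41.1 kcal/mol in electronic energy above the reactant at its lowest located minimum at M06-2X/6-31G(d)//B3LYP-D3(BJ)/def2-SVP in the gas phase. Another functional, with a basis set of its own, brings a barrier of 36.8 kcal/mol in electronic energy above the reactant at its lowest located minimum at PBE0-D3(BJ)/def2-TZVP//B3LYP-D3(BJ)/def2-SVP in the gas phase. Two levels remain, sharing one functional and differing in basis set. On the geometry's basis set, and on the same geometries, the result is a barrier of 42.0 kcal/mol in electronic energy above the reactant at its lowest located minimum at ωB97X-D/def2-SVP//B3LYP-D3(BJ)/def2-SVP in the gas phase. On the other basis set, the answer is a barrier of 38.7 kcal/mol in electronic energy above the reactant at its lowest located minimum at ωB97X-D/6-311+G(d,p)//B3LYP-D3(BJ)/def2-SVP in the gas phase.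

A sceptic also asks about the far end of the path, the separated `FC(F)(F)C[C]Cl` and `N#N` against `FC(F)(F)CC1(Cl)N=N1`. What lies between the two sides? The geometry's own level assigns a reaction energy of 15.6 kcal/mol in electronic energy between the separate, relaxed molecules of the two sides at B3LYP-D3(BJ)/def2-SVP in the gas phase. Changing the basis set alone gives a reaction energy of 16.6 kcal/mol in electronic energy between the separate, relaxed molecules of the two sides at B3LYP-D3(BJ)/6-31G(d)//B3LYP-D3(BJ)/def2-SVP in the gas phase. The same basis set under another functional gives a reaction energy of 20.0 kcal/mol in electronic energy between the separate, relaxed molecules of the two sides at M06-2X/6-31G(d)//B3LYP-D3(BJ)/def2-SVP in the gas phase. The next level brings a reaction energy of 17.4 kcal/mol in electronic energy between the separate, relaxed molecules of the two sides at PBE0-D3(BJ)/def2-TZVP//B3LYP-D3(BJ)/def2-SVP in the gas phase. The pair sharing a functional gives a reaction energy of 18.7 kcal/mol in electronic energy between the separate, relaxed molecules of the two sides at ωB97X-D/def2-SVP//B3LYP-D3(BJ)/def2-SVP in the gas phase on the geometry's basis set. On the other basis set, the pair's second member gives a reaction energy of 13.1 kcal/mol in electronic energy between the separate, relaxed molecules of the two sides at ωB97X-D/6-311+G(d,p)//B3LYP-D3(BJ)/def2-SVP in the gas phase.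

That leaves the last question, asked of the barrier alone and level by level in the same order: what shift does each single point carry against the geometry's own level? For the change of basis set alone, going from B3LYP-D3(BJ)/def2-SVP to B3LYP-D3(BJ)/6-31G(d)//B3LYP-D3(BJ)/def2-SVP, in electronic energy in the gas phase, lowers the barrier, counted from the reactant at its lowest located minimum, by 1.5 kcal/mol. With that basis set under another functional, going from B3LYP-D3(BJ)/def2-SVP to M06-2X/6-31G(d)//B3LYP-D3(BJ)/def2-SVP, in electronic energy in the gas phase, raises the barrier, counted from the reactant at its lowest located minimum, by 6.3 kcal/mol. For the next functional and its basis set, going from B3LYP-D3(BJ)/def2-SVP to PBE0-D3(BJ)/def2-TZVP//B3LYP-D3(BJ)/def2-SVP, in electronic energy in the gas phase, raises the barrier, counted from the reactant at its lowest located minimum, by 2.0 kcal/mol. Of the pair sharing a functional, on the geometry's basis set, going from B3LYP-D3(BJ)/def2-SVP to ωB97X-D/def2-SVP//B3LYP-D3(BJ)/def2-SVP, in electronic energy in the gas phase, raises the barrier, counted from the reactant at its lowest located minimum, by 7.2 kcal/mol. On the other basis set, going from B3LYP-D3(BJ)/def2-SVP to ωB97X-D/6-311+G(d,p)//B3LYP-D3(BJ)/def2-SVP, in electronic energy in the gas phase, raises the barrier, counted from the reactant at its lowest located minimum, by 3.9 kcal/mol.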